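What can be trusted before any number? Only the drawing: `c1c[c:9]([N:5]=[N+:1]=[N-:8])[n:3]cc1C1OCCO1>>c1c[c:9]2[n:5][n:1][n:8][n:3]2cc1C1OCCO1`. The azide chain N5, N1, N8 stands on C9, and C9 is bonded to the ring nitrogen N3. The dioxolane ring sits para to C9, on neither reacting atom. The new bond is N3-N8. The product carries a five-membered ring fused to the pyridine ring. The step drawn here, read from left to right, is an azide-tetrazole ring closure.

What has to be paid to get there? The forecaster reasoned that the azide would have to turn so that N8 lay on the side of N3. It expected the saddle point to demand bending of the nearly linear chain and some loss of delocalization in the pyridine ring. The forecaster judged the effect of the dioxolane group on both barrier and reaction energy to be small. For the end point, the forecaster reasoned that the product would gain a sigma bond and a second aromatic ring, but that it would give up the stabilisation of the free azide. It expected the fused product to lie below the azide.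

Which energy is meant, though, when one says barrier? For a start, unless something else is named, an energy here is an electronic energy at ωB97M-V/def2-TZVP on geometries from B3LYP-D3(BJ)/def2-SVP in the gas phase, and a barrier is counted from the reactant at its lowest located minimum. The closure then faces a barrier of 19.7 kcal/mol in electronic energy above the reactant at its lowest located minimum at ωB97M-V/def2-TZVP//B3LYP-D3(BJ)/def2-SVP in the gas phase. On the height itself, the blind forecast of 23.0 kcal/mol for the barrier in electronic energy above the reactant at its lowest located minimum at ωB97M-V/def2-TZVP//B3LYP-D3(BJ)/def2-SVP in the gas phase lies 3.3 kcal/mol over the calculated value.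

Is a bare electronic energy the quantity one needs? Zero-point energy comes in next, with a barrier of 19.2 kcal/mol in electronic energy with zero-point energy above the reactant at its lowest located minimum at ωB97M-V/def2-TZVP//B3LYP-D3(BJ)/def2-SVP in the gas phase. Enthalpy is the next kind, and the step shows a barrier of 18.6 kcal/mol in enthalpy above the reactant at its lowest located minimum at ωB97M-V/def2-TZVP//B3LYP-D3(BJ)/def2-SVP in the gas phase. The free energy of activation is the free energy of the saddle point minus that of the reactant. The harmonic treatment yields a barrier of 20.1 kcal/mol in free energy (harmonic, 1 atm) above the reactant at its lowest located minimum at ωB97M-V/def2-TZVP//B3LYP-D3(BJ)/def2-SVP in the gas phase. Treating the low modes differently brings a barrier of 19.9 kcal/mol in free energy (low modes after Grimme, 1 atm) above the reactant at its lowest located minimum at ωB97M-V/def2-TZVP//B3LYP-D3(BJ)/def2-SVP in the gas phase. Changing the standard state as well leaves the step with a barrier of 19.9 kcal/mol in free energy (low modes after Grimme, 1 M) above the reactant at its lowest located minimum at ωB97M-V/def2-TZVP//B3LYP-D3(BJ)/def2-SVP in the gas phase.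

What do other levels make of the same geometries? On the geometries optimised at B3LYP-D3(BJ)/def2-SVP, the saddle point's and those of the minima on both sides, the barrier in electronic energy above the reactant at its lowest located minimum in the gas phase comes to 20.1 kcal/mol at B3LYP-D3(BJ)/def2-SVP, 17.4 kcal/mol at B3LYP-D3(BJ)/6-31G(d), 23.2 kcal/mol at M06-2X/def2-TZVP, 21.4 kcal/mol at ωB97X-D/def2-TZVP and 19.7 kcal/mol at ωB97M-V/def2-TZVP. Each can then be set against the level of the geometries. Set against B3LYP-D3(BJ)/def2-SVP, B3LYP-D3(BJ)/6-31G(d)//B3LYP-D3(BJ)/def2-SVP lowers the barrier, counted from the reactant at its lowest located minimum, by 2.7 kcal/mol, both in electronic energy in the gas phase. Set against B3LYP-D3(BJ)/def2-SVP, M06-2X/def2-TZVP//B3LYP-D3(BJ)/def2-SVP raises the barrier, counted from the reactant at its lowest located minimum, by 3.1 kcal/mol, both in electronic energy in the gas phase. Set against B3LYP-D3(BJ)/def2-SVP, ωB97X-D/def2-TZVP//B3LYP-D3(BJ)/def2-SVP raises the barrier, counted from the reactant at its lowest located minimum, by 1.3 kcal/mol, both in electronic energy in the gas phase.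

And where does the step end? The path ends on a reaction energy of -5.4 kcal/mol in electronic energy between the minima at the two ends of the path at ωB97M-V/def2-TZVP//B3LYP-D3(BJ)/def2-SVP in the gas phase. The same closure shows a reaction energy of 0.5 kcal/mol in electronic energy between the minima at the two ends of the path at B3LYP-D3(BJ)/def2-SVP in the gas phase. The two molecules have a reaction energy of -5.4 kcal/mol in electronic energy between the separate, relaxed molecules of the two sides at ωB97M-V/def2-TZVP//B3LYP-D3(BJ)/def2-SVP in the gas phase. The blind forecast of -5.0 kcal/mol for the reaction energy in electronic energy between the separate, relaxed molecules of the two sides at ωB97M-V/def2-TZVP//B3LYP-D3(BJ)/def2-SVP in the gas phase lies 0.4 kcal/mol over the calculated value and counts as a hit.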